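In `C/[CH:2]=[CH:9]\O.N/[N:7]=[CH:3]/N>>C[C@H:2]1[C@@H:9](O)[N:7](N)[C@H:3]1N` the bonds to be made are C2-C3 and C9-N7, and the bonds that go from double to single are C9-C2 and C3-N7. The steps of one class all share one pattern of changing bonds between the same elements; in this step a carbon-carbon bond forms, a carbon-nitrogen bond forms, a carbon-carbon double bond becomes a single bond and a carbon-nitrogen double bond becomes a single bond; the members are steps that start from two molecules, taken from a public data set and computed anew. In the steps of one class the same bonds change and the same ones share an atom; the members have at most 10 non-hydrogen atoms. The enol `C/[CH:2]=[CH:9]\O` holds the C9-C2 double bond, with a methyl group and a hydrogen on C2 and a hydroxyl group and a hydrogen on C9; the methyl and hydroxyl groups are drawn cis across that bond. The other reactant, `N/[CH:3]=[N:7]/N`, holds the C3-N7 double bond, with an amino group and a hydrogen on C3 and an amino group alone on N7; these two amino groups are drawn trans across that bond. C2, the methyl-bearing carbon of the enol, joins C3, the carbon that bears the amino group. C9, the hydroxyl-bearing carbon, joins N7. The product `C[C@H:2]1[C@@H:9](O)[N:7](N)[C@H:3]1N` is an azetidine, a saturated ring of four atoms that runs C2, C9, N7, C3. In this new ring C2, C9 and C3 are stereocentres, each bearing one hydrogen and its one substituent, and N7 bears its amino group on three single bonds. Both barriers are electronic energies in the gas phase, counted from the separated molecules, on geometries from B3LYP-D3(BJ)/def2-SVP. This step's barrier is 61.9 kcal/mol at B3LYP/def2-SVP and 55.0 kcal/mol at B3LYP-D3(BJ)/def2-SVP: it moves by -6.9 kcal/mol. Over 85 steps of the class, computed alike, that change has a median of -7.2 kcal/mol; its middle eight tenths run from -8.4 kcal/mol to -5.9 kcal/mol: this step lies inside that span. The barrier at B3LYP-D3(BJ)/def2-SVP of a next step computed alike is estimated by its barrier at B3LYP/def2-SVP with the class's median added, give or take 1.3 kcal/mol: it held in eight of ten or more of these steps. Two distances for this step: 6.9 kcal/mol between its barriers at B3LYP/def2-SVP and at B3LYP-D3(BJ)/def2-SVP as they stand, 0.3 kcal/mol once the median is added (54.7 kcal/mol): the latter is within the allowance. This step is itself among the 85 steps counted.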